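Reading the drawing group by group: `CC[C:1](CC=O)([CH2:8]C)[Se@:2](C)=[O:3]>>CC/[C:1](CC=O)=[CH:8]\C.C[Se:2][OH:3]`. C1 carries an ethyl group, a chain ending in an aldehyde, the selenium Se2, and C8, which is the methylene carbon of a second ethyl group. Se2 carries a methyl group and the oxygen O3. H8 sits on C8, right next to C1. H8-C8 breaks, C1-Se2 breaks, H8-O3 forms, Se2-O3 drops to a single bond, and C8-C1 rises to a double bond. The two products are `C/C=C(\CC)CC=O` and `C[Se]O`.

As drawn, from left to right, this step is a selenoxide syn elimination.

From the structures one would expect O3 to reach back and pluck H8 from C8 in a closed cyclic array. The forecaster pictured a concerted step without charged intermediates. The forecaster reasoned that the weak C1-Se2 bond would loosen readily at so substituted a carbon. It reasoned that three alkyl substituents would stabilise the growing alkene. It judged the aldehyde chain a spectator and the methyl on selenium too small to interfere. It thought the strongly basic oxygen would make the proton transfer cheap. The main expense should be the partial breaking of the carbon-hydrogen bond. The barrier should therefore sit below that of a simple primary selenoxide. For the overall energy, the forecaster reasoned that a selenium-oxygen bond and a carbon-selenium bond would be traded for a strong oxygen-hydrogen bond and a carbon-carbon pi bond, a mistaken tally, since selenium stays singly bonded to oxygen and a carbon-hydrogen bond is also lost. It expected a clearly downhill step.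

Now the numbers. What follows is electronic energy at ωB97M-V/def2-TZVP on geometries from B3LYP-D3(BJ)/def2-SVP in the gas phase, with each barrier counted from the reactant at its lowest located minimum, wherever nothing else is named. The saddle point stands at a barrier of 25.5 kcal/mol at ωB97M-V/def2-TZVP//B3LYP-D3(BJ)/def2-SVP in the gas phase, in electronic energy, above the reactant at its lowest located minimum. The blind forecast of 19.0 kcal/mol for the barrier in electronic energy above the reactant at its lowest located minimum at ωB97M-V/def2-TZVP//B3LYP-D3(BJ)/def2-SVP in the gas phase proved 6.5 kcal/mol too low.

That is one barrier among several for the same saddle point. Zero-point energy is the vibrational energy a molecule keeps even in its lowest state. Counting it leaves a barrier of 22.1 kcal/mol at ωB97M-V/def2-TZVP//B3LYP-D3(BJ)/def2-SVP in the gas phase, in electronic energy with zero-point energy, above the reactant at its lowest located minimum. Enthalpy comes next, with a barrier of 21.9 kcal/mol at ωB97M-V/def2-TZVP//B3LYP-D3(BJ)/def2-SVP in the gas phase, in enthalpy, above the reactant at its lowest located minimum. Free energy brings a barrier of 22.5 kcal/mol at ωB97M-V/def2-TZVP//B3LYP-D3(BJ)/def2-SVP in the gas phase, in free energy (harmonic, 1 atm), above the reactant at its lowest located minimum. Treating the low modes after Grimme gives a barrier of 22.4 kcal/mol at ωB97M-V/def2-TZVP//B3LYP-D3(BJ)/def2-SVP in the gas phase, in free energy (low modes after Grimme, 1 atm), above the reactant at its lowest located minimum. Changing the standard state gives a barrier of 22.5 kcal/mol at ωB97M-V/def2-TZVP//B3LYP-D3(BJ)/def2-SVP in the gas phase, in free energy (harmonic, 1 M), above the reactant at its lowest located minimum and a barrier of 22.4 kcal/mol at ωB97M-V/def2-TZVP//B3LYP-D3(BJ)/def2-SVP in the gas phase, in free energy (low modes after Grimme, 1 M), above the reactant at its lowest located minimum.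

Then the method. Level after level on the same structures (the saddle point and the minima on both sides, from B3LYP-D3(BJ)/def2-SVP), the barrier in electronic energy above the reactant at its lowest located minimum in the gas phase reads 17.0 kcal/mol at B3LYP-D3(BJ)/def2-SVP, 19.4 kcal/mol at B3LYP/6-31G(d), 18.8 kcal/mol at PBE0-D3(BJ)/def2-SVP and 25.5 kcal/mol at ωB97M-V/def2-TZVP. Measured from the geometry's own level, going from B3LYP-D3(BJ)/def2-SVP to B3LYP/6-31G(d)//B3LYP-D3(BJ)/def2-SVP, in electronic energy in the gas phase, raises the barrier, counted from the reactant at its lowest located minimum, by 2.4 kcal/mol. Likewise, going from B3LYP-D3(BJ)/def2-SVP to PBE0-D3(BJ)/def2-SVP//B3LYP-D3(BJ)/def2-SVP, in electronic energy in the gas phase, raises the barrier, counted from the reactant at its lowest located minimum, by 1.8 kcal/mol.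

Solvent comes last, with two continuum models for each of two solvents. The barrier, counted from the reactant at its lowest located minimum, rises by 3.1 kcal/mol on the way from the gas phase into a conductor-like polarizable continuum model of acetonitrile, at B3LYP-D3(BJ)/def2-SVP, in electronic energy. In the second model, the barrier, counted from the reactant at its lowest located minimum, rises by 2.5 kcal/mol on the way from the gas phase into the SMD (solvation model based on density) continuum model of acetonitrile, at B3LYP-D3(BJ)/def2-SVP, in electronic energy. The barrier, counted from the reactant at its lowest located minimum, rises by 1.7 kcal/mol on the way from the gas phase into a conductor-like polarizable continuum model of toluene, at B3LYP-D3(BJ)/def2-SVP, in electronic energy. Finally, the barrier, counted from the reactant at its lowest located minimum, rises by 1.1 kcal/mol on the way from the gas phase into the SMD (solvation model based on density) continuum model of toluene, at B3LYP-D3(BJ)/def2-SVP, in electronic energy.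

Where does the step lead? The path ends with a reaction energy of -15.3 kcal/mol at B3LYP-D3(BJ)/def2-SVP in the gas phase, in electronic energy, between the minima at the two ends of the path. The step shows a reaction energy of -11.7 kcal/mol at ωB97M-V/def2-TZVP//B3LYP-D3(BJ)/def2-SVP in the gas phase, in electronic energy, between the minima at the two ends of the path. The calculation also has a reaction energy of -1.2 kcal/mol at ωB97M-V/def2-TZVP//B3LYP-D3(BJ)/def2-SVP in the gas phase, in electronic energy, between the separate, relaxed molecules of the two sides. The blind forecast of -14.0 kcal/mol for the reaction energy in electronic energy between the separate, relaxed molecules of the two sides at ωB97M-V/def2-TZVP//B3LYP-D3(BJ)/def2-SVP in the gas phase proved 12.8 kcal/mol too low.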